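Faced with `Fc1cccnc1[C@H](C1(c2ccc(Cl)c(Cl)c2)CCC1)[OH:4].CN(C)c1cc[n+:5]([C:7](C)=O)cc1.CC(C)C(=O)[O-:2]>>C[C:7](=O)[O:4][C@H](c1ncccc1F)C1(c2ccc(Cl)c(Cl)c2)CCC1.CC(C)C(=O)[OH:2].CN(C)c1cc[n:5]cc1`, the forecaster thought of a strongly bound ion pair in the gas phase, with the carboxylate against the positively charged ring and in contact with the hydroxyl group. In kind, the step is an acyl transfer from an acyl pyridinium ion to an alcohol, with a carboxylate taking the proton.

The reactants are the substrate, the acetyl dimethylaminopyridinium and the isobutyrate. The acetyl group stands on N5 of the charged ring, and O4 carries H4. In the products the acetyl group stands on O4, the former H4 stands on O2, and N5 is a neutral ring nitrogen. O4-C7 forms and C7-N5 breaks; H4-O2 forms and O4-H4 breaks.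

The forecaster had the structures, the bonds that change, the method and what was asked, but no number. The forecaster reasoned that charge neutralisation would drive the overall reaction, but that little of this gain would be available at the transition state. The ion pair was thought to need reorganising so that O4 could reach C7. The forecaster expected the quaternary cyclobutyl centre beside the carbinol carbon to hold O4 back. The fluoropyridyl group should reduce the nucleophilicity of O4 somewhat. Both should raise the barrier. Against them, the forecaster judged the acyl pyridinium very electrophilic and the bare carboxylate a very strong base in the gas phase. The forecaster weighed the two sets of factors to reach a barrier.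

The forecaster reasoned that O4 would become a competent nucleophile only as it took on alkoxide character. The strong basicity of the carboxylate should therefore stretch O4-H4 clearly, with H4 close to shared between O4 and O2. The forecaster expected O4-C7 to be partly formed but long, since a highly electrophilic C7 would need only a loose approach.

Now the calculation. Behind the energies and structures stands the neural network potential OrbMol v2. The potential aims to copy ωB97M-V with def2-TZVPD. A small network taught on like steps at the potential's target DFT level adjusted the electronic energies and left the geometries unchanged. Barriers count from the reactant-side minimum, as gas-phase electronic energy; in that minimum the molecules lie together as one complex.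

The whole step comes to a -17.4 kcal/mol reaction energy, between the path's two minima, with the products still together as one complex. This step has an activation barrier of 6.7 kcal/mol. The blind guess of 13.0 kcal/mol for the barrier lies 6.3 kcal/mol over the calculated value. The start is one located arrangement of the partners, in one conformer, which need not be the lowest.

Then the bonds. GFN2-xTB gave the Wiberg bond orders. On the proton's side stand an O4-H4 bond order of 0.33 in the transition state and an H4-O2 bond order of 0.49. On the carbon's side stand a C7-N5 bond order of 0.83 and an O4-C7 bond order of 0.28.

The bond at N5 measures C7-N5 at 1.47 Å at the reactant end of the path and C7-N5 at 1.52 Å in the transition state. On the carboxylate side the proton shows an H4-O2 separation of 1.16 Å at the transition state and H4-O2 at 0.99 Å at the product end. The hydroxyl bond appears as O4-H4 at 1.00 Å in the path's first minimum and O4-H4 at 1.25 Å at the saddle point. The guess of 1.20 Å for O4-H4 is 0.05 Å shorter than the calculated value. Then comes the new bond to C7, with O4-C7 measuring 1.36 Å at the path's end and O4-C7 at 2.01 Å at the saddle point. The forecast of 1.75 Å for O4-C7 is 0.26 Å shorter than the calculated value. Electronic energies contain no zero-point energy, while a hydrogen moves in this step. The drawing leaves out a hydrogen bond from the former H4 to a ring nitrogen (three bonds from O4), present at the end. The path ends with the pyridine off the carbon, and a shallow adduct in between cannot be ruled out at the reference level.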